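Let us start with what the drawing gives us. The diene `CS/[CH:4]=[CH:1]/[CH:9]=[CH2:2]` carries a methylthio group on C4, one of its two termini; the other terminus, C2, is a plain methylene end. Between them stand C1 and C9. The alkene partner `COC(=O)[CH:3]=[CH2:7]` has a methyl ester group on C3, and C7 is its unsubstituted methylene end. In the product `COC(=O)[C@H:3]1[C@H:4](SC)[CH:1]=[CH:9][CH2:2][CH2:7]1` we find C3 joined to C4, so the carbon with the ester group and the carbon with the sulfur group end up as neighbours in a six-membered carbocycle, and both are stereocentres.

Now the bookkeeping. Two bonds form: C2-C7 forms, and C4-C3 forms. Inside the diene, C2-C9 drops to a single bond, C1-C4 drops to a single bond, and C9-C1 rises to a double bond. In the alkene, C7-C3 drops to a single bond. At the saddle point the reacting atoms form a ring of six atoms, the approach is exo, and the diene is s-cis.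

What we want from this board is an energy, and every energy belongs to some level of theory. So we fix our convention: barriers are counted from the separated molecules; unless something else is named they are given in electronic energy, in the gas phase, at B3LYP-D3(BJ)/def2-SVP. The saddle point and the minima on both sides were optimised at that level; every other level we look at is a single point on those geometries.

The questions, then. How high is the barrier at the geometry's own level? What do the other levels give for it, and which way does each shift go? What does each of them give for the reaction energy?

At the geometry's own level we have a barrier in electronic energy above the separated molecules at B3LYP-D3(BJ)/def2-SVP in the gas phase that comes to 7.4 kcal/mol. Beside it stands a reaction energy of -44.9 kcal/mol in electronic energy between the separate, relaxed molecules of the two sides at B3LYP-D3(BJ)/def2-SVP in the gas phase.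

We take the next name on our list, and the single points yield a barrier in electronic energy above the separated molecules at PBE0-D3(BJ)/def2-TZVP//B3LYP-D3(BJ)/def2-SVP in the gas phase that comes to 8.5 kcal/mol. Against our starting level, in electronic energy in the gas phase, the change from B3LYP-D3(BJ)/def2-SVP to PBE0-D3(BJ)/def2-TZVP//B3LYP-D3(BJ)/def2-SVP raises the barrier, counted from the separated molecules, by 1.1 kcal/mol. For product against reactants we write down a reaction energy of -47.8 kcal/mol in electronic energy between the separate, relaxed molecules of the two sides at PBE0-D3(BJ)/def2-TZVP//B3LYP-D3(BJ)/def2-SVP in the gas phase.

Then come the two remaining levels, one basis set after the other. With the geometry's own basis set the calculation finds a barrier in electronic energy above the separated molecules at ωB97X-D/def2-SVP//B3LYP-D3(BJ)/def2-SVP in the gas phase that comes to 12.2 kcal/mol. As for the shift, in electronic energy in the gas phase, the change from B3LYP-D3(BJ)/def2-SVP to ωB97X-D/def2-SVP//B3LYP-D3(BJ)/def2-SVP raises the barrier, counted from the separated molecules, by 4.8 kcal/mol. Its companion number is a reaction energy of -52.3 kcal/mol in electronic energy between the separate, relaxed molecules of the two sides at ωB97X-D/def2-SVP//B3LYP-D3(BJ)/def2-SVP in the gas phase.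

With the other basis set we obtain a barrier in electronic energy above the separated molecules at ωB97X-D/def2-TZVP//B3LYP-D3(BJ)/def2-SVP in the gas phase that comes to 15.7 kcal/mol. Here in electronic energy in the gas phase, the change from B3LYP-D3(BJ)/def2-SVP to ωB97X-D/def2-TZVP//B3LYP-D3(BJ)/def2-SVP raises the barrier, counted from the separated molecules, by 8.4 kcal/mol. The final entry on the board is a reaction energy of -44.6 kcal/mol in electronic energy between the separate, relaxed molecules of the two sides at ωB97X-D/def2-TZVP//B3LYP-D3(BJ)/def2-SVP in the gas phase.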